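`F[C:3][F:4].FC(F)(F)OC[C:2]#[CH:5]`

The reacting carbon C3 of `F[C:3][F:4]` carries two fluorine atoms, one of them labelled F4, and no other substituent. In the alkyne `FC(F)(F)OC[C:2]#[CH:5]`, the terminal carbon C5 bears one hydrogen, and C2 bears a methylene group joined through oxygen to a trifluoromethyl group. The methylene carbon stands between C2 and that oxygen, so neither alkyne carbon has a heteroatom directly attached. The reaction as drawn is `F[C:3][F:4].FC(F)(F)OC[C:2]#[CH:5]>>FC(F)(F)OC[C:2]1=[CH:5][C@:3]1(F)[F:4]`. As drawn, from left to right, this step is an addition of a singlet carbene to an alkyne (a cyclopropene forms). Two bonds form, C3-C5 and C3-C2, and both of them end on the carbene carbon. C5-C2, a triple bond in the alkyne, drops to a double bond. The product `FC(F)(F)OC[C:2]1=[CH:5][C@:3]1(F)[F:4]` has a three-membered ring made up of C2, C5 and C3. C3 has four neighbours in that structure: C2, C5 and its two fluorine atoms. The two alkyne carbons enter the ring with different substituents, the hydrogen on C5 and the methylene group on C2. No structure was relaxed in a solvent model: each such model acts on the gas-phase geometries as they are; each barrier stands above the separated molecules; every barrier here is an electronic energy at B3LYP-D3(BJ)/def2-SVP. The barrier of this step is 3.0 kcal/mol in the gas phase, 4.4 kcal/mol in a conductor-like polarizable continuum model of acetonitrile; that makes a shift of +1.4 kcal/mol. With 101 steps of this class counted, the same change of medium shifts the barrier by +1.3 kcal/mol in the median, and by +0.9 kcal/mol to +1.7 kcal/mol in eight of ten; this step, itself counted, lies within that span. Where a further step of this class comes in, the class's rule gives that step's barrier in the conductor-like model of acetonitrile as the one in the gas phase plus 1.3 kcal/mol, the margin being 0.4 kcal/mol, the span's greatest distance from the median; the margin is on the shift alone, not on how true the continuum model is. This step's barrier by the rule is 3.0 kcal/mol plus 1.3 kcal/mol, which is 4.3 kcal/mol; the barrier computed in the conductor-like model of acetonitrile is 4.4 kcal/mol, a distance of 0.1 kcal/mol, inside the margin; the barrier in the gas phase, left as it is, lies 1.4 kcal/mol from the value computed in the conductor-like model of acetonitrile. B3LYP-D3(BJ)/def2-SVP puts this step's gas-phase barrier too low: on the same geometries ωB97M-V/def2-TZVP gives 11.1 kcal/mol.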